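What do the drawn structures themselves say? The reactant `C[C:6]([CH3:2])(C[OH:4])[C:3](=[O:8])O` has a quaternary carbon, C6, which carries two methyl groups, a hydroxymethyl arm and a carboxylic acid group. C2 is one of the methyl carbons. O4 is the oxygen of the hydroxymethyl arm and bears H4. C3 is the acid carbon and O8 its doubly bonded oxygen. In the product `[CH3:2][C:3](O)([OH:8])[C:6]1(C)C[O:4]1` the methyl carbon C2 sits on C3, O8 bears the former H4, and O4 is joined to C6 in a three-membered ring made of C6, the methylene carbon and O4. The list of changes can be written down at once. C3-C2 forms, C6-O4 forms, O8-H4 forms. C6-C2 breaks and O4-H4 breaks. The whole step is `C[C:6](C[OH:4])([C:3](O)=[O:8])[CH3:2]>>C[C:6]1([C:3](O)([OH:8])[CH3:2])C[O:4]1`, and the reacting atoms form a ring of six atoms at the transition state.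

What would somebody say who had only these drawings? The forecaster reasoned that the proton's move from O4 to O8 should come first, since it would make C3 ready to accept the methyl group and would make O4 ready to attack C6. It reasoned that the three-membered ring could close only once C6 had given up its methyl group, so that O4-H4 would change before C6-O4. The forecaster thought the proton would have arrived before the heavy atoms commit, so that the path should show two stages over one saddle. With a methyl shift, a small ring and the loss of the carbonyl group all at once, the forecaster expected a very costly climb. It reasoned that the product should be the less stable side and that the transition state should therefore be late.

Each of these claims needs a number. What has to be fixed beforehand is the bookkeeping. For the energies, barriers are counted from the minimum at the reactant end of the path; unless something else is named they are given in electronic energy, in the gas phase, at B3LYP-D3(BJ)/def2-SVP. For the bonds, the bond orders are of Wiberg's kind, in the IAO basis and the charges are IAO charges.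

Where do the methyl carbon and the proton stand on the way up? In the calculation, 25% into the stretch of the path in which the bonds change, the electronic energy at B3LYP-D3(BJ)/def2-SVP in the gas phase stands at 66.5 kcal/mol above the minimum at the reactant end of the path; C3-C2 is 1.94 Å long (bond order 0.28), C6-O4 is 2.30 Å long (0.06), O8-H4 is 1.76 Å long (0.09), C6-C2 is 2.06 Å long (0.62), O4-H4 is 0.98 Å long (0.77).

The next thing to know is the position of the saddle point on this stretch: the transition state lies at 54% of the stretch of the path in which the bonds change. On its character, the blind forecast that the transition state would be late does not hold: judged by how far the bond changes have come, the transition state is central.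

How high is it? The path's top corresponds to a barrier of 83.8 kcal/mol in electronic energy above the minimum at the reactant end of the path at B3LYP-D3(BJ)/def2-SVP in the gas phase. A single-point check on the same geometry yields a barrier of 83.8 kcal/mol in electronic energy above the minimum at the reactant end of the path at ωB97M-V/def2-TZVP//B3LYP-D3(BJ)/def2-SVP in the gas phase. Against that height, the blind forecast of 75.0 kcal/mol for the barrier in electronic energy above the minimum at the reactant end of the path at B3LYP-D3(BJ)/def2-SVP in the gas phase lies 8.8 kcal/mol under the calculated value.

Beyond the saddle the places to look at are the proton between its two oxygens and the gap between C6 and O4. There, 76% into the stretch of the path in which the bonds change, the electronic energy at B3LYP-D3(BJ)/def2-SVP in the gas phase stands at 67.0 kcal/mol above the minimum at the reactant end of the path; C3-C2 is 1.55 Å long (bond order 0.94), C6-O4 is 1.91 Å long (0.65), O8-H4 is 1.01 Å long (0.69), C6-C2 is 2.38 Å long (0.03), O4-H4 is 1.53 Å long (0.18).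

Which bonds go in which sequence? For the methyl carbon and the proton the computed path is clear: along the path C6-C2 changes before O4-H4. The new carbon-carbon bond can be asked the same question, and along the path O8-H4 lags behind C3-C2. The blind forecast that the proton would move first and arrive before the heavy atoms commit therefore does not hold. The two bonds of the proton are settled as well: along the path O8-H4 and O4-H4 change together. Is the path then divided? The blind forecast that the path would run in two stages does not hold: the path has a single stage. That leaves the proton against the ring closure, where the forecast that O4-H4 would change before C6-O4 along the path stays open: the calculation does not settle it.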